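`CC(C)C[C@H:3]([CH:6]=[CH2:8])[N+:9](C)(C)[O-:7]>>CC(C)C/[CH:3]=[CH:6]/[CH2:8][O:7][N:9](C)C`

`COC(OC)[C@H:3]([CH:6]=[CH2:8])[N+:9](C)(C)[O-:7]>>COC(OC)/[CH:3]=[CH:6]/[CH2:8][O:7][N:9](C)C`

Taken from left to right as drawn, each of the two reactions is a [2,3]-Meisenheimer rearrangement of an allylic amine oxide.

The single change between the two structures is the group on C3: an isobutyl group in the isobutyl member, a dimethoxymethyl group in the dimethoxymethyl member. Each left-hand side is one molecule with charges on two neighbouring atoms: N9 is positive and carries two methyl groups, and O7 is negative and hangs on N9. N9 is tied to C3, and C3 carries a hydrogen, the changed group and a vinyl unit, C6 double-bonded to the terminal C8. Each right-hand side is one neutral molecule, a chain running from the changed group through C3, C6, C8 and O7 to N9, with the two methyl groups on N9. For both members, the right-hand side has a new C8-O7 bond, and the C3-N9 bond is gone. C6-C3 rises to a double bond and C8-C6 drops to a single bond. On the left, the changed group sits directly on C3, an atom whose bond to N9 breaks. On the right it sits on C3 as well, now an alkene carbon next to C6 and two bonds away from C8. In the dimethoxymethyl member, the attached carbon of the group bears two methoxy groups; in the isobutyl member, that carbon is a methylene carrying an isopropyl end.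

Gas phase and electronic energy are common to the four reaction energies; right-hand side less left-hand side, taken between the reactant and the product, each at its lowest located minimum: that is either member's reaction energy; a difference of 1.0 kcal/mol or less is too close to call; above that, the lower reaction energy is the more negative or less positive one; the four numbers rest on the structures optimised at B3LYP-D3(BJ)/def2-SVP.

At B3LYP-D3(BJ)/def2-SVP, -17.1 kcal/mol is computed as the reaction energy of the isobutyl member, -14.2 kcal/mol as that of the dimethoxymethyl member, so that the isobutyl member lies 2.9 kcal/mol lower.

The reaction energies at ωB97M-V/def2-TZVP are -13.5 kcal/mol (the isobutyl member) and -11.5 kcal/mol (the dimethoxymethyl member); the difference comes to 2.0 kcal/mol, and the lower value belongs to the isobutyl member.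

Run the dimethoxymethyl member's reaction forwards and the isobutyl member's backwards, on paper: the energy of that exchange is the dimethoxymethyl member's reaction energy less the isobutyl member's.

On going from B3LYP-D3(BJ)/def2-SVP to ωB97M-V/def2-TZVP the reaction energy of the isobutyl member shifts by +3.6 kcal/mol, the one of the dimethoxymethyl member by +2.7 kcal/mol; with its sign, the difference is +2.9 kcal/mol before and +2.0 kcal/mol after the change, 0.9 kcal/mol apart.

Within the class (128 counted pairs from 81 reactions), this change of level shifts a reaction energy by 2.7 kcal/mol and the difference within a pair by 0.7 kcal/mol, median sizes; in eight pairs out of ten the difference changes by at most 1.2 kcal/mol; for the 81 pairs that can be ranked at B3LYP-D3(BJ)/def2-SVP, the ranking at ωB97M-V/def2-TZVP is the same in 63, reversed in none and too close to call in 18; this pair was itself counted for the class.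

For a pair of the class that was not counted, the difference at B3LYP-D3(BJ)/def2-SVP is kept as the estimate at ωB97M-V/def2-TZVP, with 1.2 kcal/mol either way covering eight cases out of ten; the lower member stays the lower in 63 of 81 pairs that can be ranked; a difference changes by 0.7 kcal/mol in the median, a reaction energy on its own shifts by 2.7 kcal/mol: at least twice as much; the accuracy of either level is not what these counts test.

This pair: a change of 0.9 kcal/mol in the difference, within the 1.2 kcal/mol that covers eight pairs in ten; the ranking is the same both times: the isobutyl member lies lower at B3LYP-D3(BJ)/def2-SVP and at ωB97M-V/def2-TZVP.

How often such an estimate holds was counted on some computed cases of the class; for further cases it may hold less often.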